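Look at the drawings before anything else. `FC(F)[n:2]1[n:6][cH:8][n:5][n:3]1` is a five-membered ring with four nitrogens and one carbon, C8, and a difluoromethyl group sits on N2. In `Brc1ccc(-[n:2]2[n:6][cH:8][n:5][n:3]2)cc1` a 4-bromophenyl group sits on that same N2, and the ring is unchanged. That swap is the one change you have to follow.

What happens to the ring? Here is the first member as drawn: `FC(F)[n:2]1[n:6][cH:8][n:5][n:3]1>>FC(F)[N-:2][N+:6]#[CH:8].[N:5]#[N:3]`. C8-N5 breaks and N2-N3 breaks. N5 and N3 leave as dinitrogen, `N#N`. The fragment that stays, `[CH:8]#[N+:6][N-:2]C(F)F`, has a formal negative charge on N2 and a formal positive charge on N6, with a triple bond from N6 to C8. The second member does the same and ends in `[CH:8]#[N+:6][N-:2]c1ccc(Br)cc1`. Where does your group sit, then, relative to the reacting atoms? Directly on one of them: N2 loses a bond and keeps the group.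

What would you guess from these structures alone? The forecaster reasoned that anything easing the negative charge arriving on N2 should lower the barrier. It thought the 4-bromophenyl ring would take up that charge through its pi system. It reasoned that this help would count for more at the transition state than in the reactant. It thought the difluoromethyl group would pull on N2 inductively and offer no pi conjugation. It reasoned that this pull would already act in the reactant. The forecaster expected the 4-bromophenyl member to have the lower barrier, and it guessed a size for the gap.

One convention before any energy: unless something else is named, an energy here is an electronic energy at ωB97M-V/def2-TZVP on geometries from B3LYP-D3(BJ)/def2-SVP in the gas phase and a barrier is counted from the reactant at its lowest located minimum. The blind forecast that the 4-bromophenyl member would have the lower barrier does not hold: the barrier in electronic energy above the reactant at its lowest located minimum at ωB97M-V/def2-TZVP//B3LYP-D3(BJ)/def2-SVP in the gas phase for the difluoromethyl member, 43.4 kcal/mol, is lower than that for the 4-bromophenyl member, 47.7 kcal/mol. On the size of the gap, the blind forecast of 3.0 kcal/mol for the gap by which the 4-bromophenyl member would lie below the other, both barriers taken in electronic energy above the reactant at its lowest located minimum at ωB97M-V/def2-TZVP//B3LYP-D3(BJ)/def2-SVP in the gas phase, came out 7.3 kcal/mol too large. In the calculation, across the pair, the barrier in electronic energy above the reactant at its lowest located minimum at ωB97M-V/def2-TZVP//B3LYP-D3(BJ)/def2-SVP in the gas phase of the 4-bromophenyl member lies 4.3 kcal/mol above that of the difluoromethyl member.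

Now open up the two transition states. Which bond do you ask about next? Take N2-N3, the bond on the atom that carries the group. N2-N3 at the transition state of the 4-bromophenyl member, 2.29 Å, is longer than that bond at the transition state of the difluoromethyl member, 2.25 Å. Next comes C8-N5, on the side of the ring opposite N2. The optimised structures have C8-N5 at 1.77 Å and N2-N3 at 2.25 Å at the transition state of the difluoromethyl member, and C8-N5 at 1.77 Å and N2-N3 at 2.29 Å at the transition state of the 4-bromophenyl member.

How far has each bond come? You need one definition for that: by bond order is meant the Wiberg bond order in the IAO basis, at B3LYP-D3(BJ)/def2-SVP. The two members are about the same in the C8-N5 distance, the share of its change in bond order that C8-N5 has made and the share of its change in bond order that N2-N3 has made, all at the transition state. And the position on the path? The transition state is late in both members.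

Where does the step end? The reaction energy in electronic energy between the separate, relaxed molecules of the two sides at ωB97M-V/def2-TZVP//B3LYP-D3(BJ)/def2-SVP in the gas phase for the 4-bromophenyl member, 21.5 kcal/mol, is higher than that for the difluoromethyl member, 16.3 kcal/mol. Set one last pair of barriers beside those: the barrier in electronic energy above the reactant at its lowest located minimum at B3LYP-D3(BJ)/def2-SVP in the gas phase for the difluoromethyl member, 37.8 kcal/mol, is lower than that for the 4-bromophenyl member, 40.0 kcal/mol.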